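In `CC(=O)OCc1cccc[n:8]1` the ring holds six atoms. The ring atom N8 stands next to a ring carbon that bears a methylene group, and this methylene group carries the ester oxygen of an acetate. In `C[C:9](=[O:3])[O:4][OH:1]` the atom O1 carries H1 and is bonded to O4, and O4 is bonded to C9, which is also double-bonded to O3. The step is written as `CC(=O)OCc1cccc[n:8]1.C[C:9](=[O:3])[O:4][OH:1]>>CC(=O)OCc1cccc[n+:8]1[O-:1].C[C:9]([OH:3])=[O:4]`. The step drawn here, read from left to right, is an oxidation of a pyridine at nitrogen to its N-oxide by a peracid. N8-O1 and H1-O3 form, while O1-H1 and O1-O4 break. In the acid on the right, O4-C9 gains double-bond character and C9-O3 drops to a single bond.

From these structures the forecaster reasoned that N8 would attack O1 and that O1-O4 would cleave. The forecaster reasoned that the barrier should depend on the weak O1-O4 and that the ester arm should raise it somewhat. The forecaster pictured N8-O1 forming and O1-O4 breaking at the saddle point with H1 still on O1. The forecaster concluded that O1-O4 would change before H1-O3. The path was expected to run in two stages, with oxygen transfer through the saddle point and then a proton relay on the far side. The forecaster expected a strongly exothermic step, and it judged the transition state to be central.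

What follows is electronic energy at B3LYP-D3(BJ)/def2-SVP in the gas phase, with each barrier counted from the complex of the two partners, wherever nothing else is named. The bond orders are of Wiberg's kind, in the IAO basis. Where does the transition state lie? The transition state comes at 42% of the stretch of the path in which the bonds change. The atom to watch there is O1. Once 42% of the stretch of the path in which the bonds change lies behind, the electronic energy at B3LYP-D3(BJ)/def2-SVP in the gas phase has come to 22.5 kcal/mol above the complex of the two partners; N8-O1 measures 1.83 Å (bond order 0.48), H1-O3 measures 1.62 Å (0.16), O1-H1 measures 1.01 Å (0.70), O1-O4 measures 1.89 Å (0.45). The blind forecast that the transition state would be central does not hold: the four forming and breaking bonds have made 28% of their change in bond order at the transition state, on average: by that measure (under 40% early, over 60% late) it is early; where it lies on the way, in per cent of the stretch, is another measure.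

How high is this saddle point? The calculation arrives at a barrier that comes to 29.1 kcal/mol in electronic energy above the complex of the two partners at ωB97M-V/def2-TZVP//B3LYP-D3(BJ)/def2-SVP in the gas phase. Beside it stands a barrier that comes to 22.5 kcal/mol in electronic energy above the complex of the two partners at B3LYP-D3(BJ)/def2-SVP in the gas phase. The blind forecast of 17.0 kcal/mol for the barrier in electronic energy above the complex of the two partners at B3LYP-D3(BJ)/def2-SVP in the gas phase came out 5.5 kcal/mol too low.

Do the bonds at O1 change together or one after the other? The blind forecast that O1-O4 would change before H1-O3 along the path holds: along the path H1-O3 lags behind O1-O4. O1-O4 reaches half of its change at 39% of the stretch of the path in which the bonds change; H1-O3 reaches half of its change at 84% of that stretch. What of the proton H1? Along the path H1-O3 and O1-H1 change together. How many stages does the path run through? The blind forecast that the path would run in two stages does not hold: the path has a single stage.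

The bonds to look at now are O1-H1 and N8-O1. Once 99% of the stretch of the path in which the bonds change lies behind, the electronic energy at B3LYP-D3(BJ)/def2-SVP in the gas phase has come to 11.8 kcal/mol below the complex of the two partners; N8-O1 measures 1.34 Å (bond order 1.16), H1-O3 measures 1.02 Å (0.67), O1-H1 measures 1.56 Å (0.17), O1-O4 measures 2.36 Å (0.01). From the point at 99% of that stretch the energy has 16.3 kcal/mol yet to fall to the minimum at the product end of the path. The calculation gives a -28.1 kcal/mol reaction energy in electronic energy between the minima at the two ends of the path at B3LYP-D3(BJ)/def2-SVP in the gas phase.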